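Amino groups, a methyl group and an imine group sit on or next to a carbon-carbon double bond in the one molecule on the left, and two molecules stand on the right: `[H]/N=[CH:6]/[C:5](C)=[C:9](/N)[N:8](N)N>>C[C:5]#[C:9]N.[H]/N=[CH:6]/[N:8](N)N`.

The steps classed with this one are steps that start from one molecule, taken from a public data set and computed anew; they share one pattern of bonds with it: a carbon-nitrogen bond forms, a carbon-carbon bond breaks, a carbon-nitrogen bond breaks and a carbon-carbon double bond becomes a triple bond. For the class it counts which bonds change and which of them share an atom, nothing else in the molecule; no member has more than 10 non-hydrogen atoms.

C5 carries the methyl group and C6, the carbon of the imine group: C6 holds one hydrogen and a double bond to a nitrogen that bears a hydrogen of its own. C9 carries one amino group and N8, and N8 in turn carries two further amino groups, with no hydrogen on N8 itself. The four atoms C6, C5, C9 and N8 make an open chain in the reactant, with the double bond in its middle. At the saddle point these four reacting atoms form a ring. In the step N8-C6 forms, C5-C6 breaks, N8-C9 breaks, and C9-C5 rises to a triple bond. New in `C[C:5]#[C:9]N` is that triple bond, with C5 bearing the methyl group and C9 the amino group. New in `[H]/N=[CH:6]/[N:8](N)N` is the bond from C6 to N8: N8 now bears the imine carbon and its two amino groups.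

One level throughout, B3LYP-D3(BJ)/def2-SVP, gas phase, geometries and harmonic frequencies included; in this class one molecule passes through the saddle point; each barrier is taken from the minimum at the reactant end of the path. A barrier with zero-point energy is the electronic barrier plus the change in the energy that vibrations retain at absolute zero. This step's barrier is 89.6 kcal/mol in electronic energy and 86.0 kcal/mol with zero-point energy: a correction of -3.6 kcal/mol. 50 steps counted for the class: a median correction of -2.8 kcal/mol, four in five between -3.8 kcal/mol and -2.2 kcal/mol; this step's correction lies inside that range. An estimate for a further step of the class: its electronic barrier with 2.8 kcal/mol taken off, give or take 1.0 kcal/mol; at least four counted steps in five bear that out. Here: 89.6 kcal/mol less 2.8 kcal/mol leaves 86.8 kcal/mol, against 86.0 kcal/mol computed: 0.8 kcal/mol apart, inside the margin.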